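The forecaster could see the two drawn structures, the list of bonds that change, and the method to be used. It could see no length, no bond order and no energy from the calculation itself.

The reactant is `O=CN1CC(O)C1`, a four-membered ring holding one nitrogen, with a formyl group on that nitrogen and a hydroxyl group on the ring carbon opposite it. With labels it reads `OC1CN([CH:2]=[O:5])[CH2:8]1`. C8 is a ring carbon next to nitrogen and carries H8; C2 is the formyl carbon and O5 its oxygen. The product is `O[C@@H]1CN2[C@H:2]([OH:5])[C@H:8]12`. Setting the two drawings side by side, C8-C2 forms, O5-H8 forms, and C8-H8 breaks. C2 and C8 are both bonded to the nitrogen, so the new carbon-carbon bond closes a three-membered ring that shares the nitrogen and C8 with the old four-membered ring. C2-O5 drops to a single bond, and O5 becomes a hydroxyl oxygen. The reacting atoms C8, H8, O5 and C2 make up a ring of four atoms at the transition state.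

The forecaster reasoned that the step should be difficult. It argued that the conjugation between the nitrogen lone pair and the formyl group would be given up as C2 becomes tetrahedral. It thought that a small ring fused onto another small ring, with nitrogen at the junction, would make a costly product. The forecaster judged that a hydrogen on carbon, which it mistook for unactivated although C8 is α to the amide nitrogen, would have to reach oxygen through a tight four-membered arrangement with poor angles for such a transfer. From these points it expected a barrier of the kind it associated with four-centred hydrogen shifts that also give up amide conjugation. The forecaster reasoned that a product lying well above the reactant should mean a late transition state, and it expected C8-H8 to be well stretched and O5-H8 to be close to made.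

Bond orders (Wiberg, IAO basis) and IAO charges are ours, at B3LYP-D3(BJ)/def2-SVP on the geometries of the data set of Grambow, Pattanaik and Green, as is any energy named at that level. The saddle point and the energies at ωB97X-D3/def2-TZVP are that set's own: enthalpies in the gas phase, each side as the set optimised it. The set checked that the motion of the imaginary mode fits the bonds that change, and it reports no path followed down from the saddle point.

At the saddle point the calculation gives C8-C2 at 1.70 Å and O5-H8 at 1.31 Å and C8-H8 at 1.46 Å at the transition state. For reference, it gives C8-H8 at 1.09 Å in the reactant and O5-H8 at 0.97 Å in the product. The bond orders tell how much bonding stands behind those distances: the calculation finds C8-H8 with a bond order of 0.30 at the transition state and O5-H8 with a bond order of 0.29. For the new ring bond it finds C8-C2 with a bond order of 0.49, and for the old carbonyl C2-O5 with a bond order of 1.16. On the hydrogen in the middle of the four-membered ring, the charges come out as 0.14 e on H8 in the reactant and 0.36 e on H8 at the transition state. The vibration that marks the saddle point is a single imaginary frequency of 2226i cm-1. Averaged over the bonds, the three forming and breaking bonds have made 51% of their change in bond order on average at the transition state.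

Now the energies. The calculation gives a 97.4 kcal/mol barrier above the reactant. The step as a whole has a reaction energy of 33.1 kcal/mol. For the way back it gives a reverse barrier of 64.3 kcal/mol above the product.

The verdicts come item by item. On the breaking bond to hydrogen: the blind forecast of 1.45 Å for C8-H8 at the transition state is 0.01 Å shorter than the calculated value and counts as a hit. On the forming bond to hydrogen: the forecast of 1.20 Å for O5-H8 is 0.11 Å shorter than the calculated value and counts as a hit. On the position of the transition state: the blind forecast that the transition state would be late does not hold: the transition state is central. On the height of the climb: the blind forecast of 70.0 kcal/mol for the barrier lies 27.4 kcal/mol under the calculated value.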